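The bonds to be made and broken can be read from the labelled reaction `Nc1ncc([S@+]([O-])c2cccc3ccc[n:2]c23)s1.[CH3:6][Br:5]>>Nc1ncc([S@+]([O-])c2cccc3ccc[n+:2]([CH3:6])c23)s1.[Br-:5]`: N2-C6 forms and C6-Br5 breaks. The change drawn is a substitution of halide by the ring nitrogen of a pyridine-type ring. In the substrate N2 is a ring nitrogen bonded to two ring carbons and bearing no formal charge; in the product it carries the methyl carbon C6 and a formal positive charge, and Br5 stands apart as bromide. How high is the saddle point that lies between these two sides? Does that height come as one number or as several, and what separates them?

To fix the terms, the zero is the separate molecules, in gas-phase electronic energy, save where noted. A neural network potential named OrbMol v2 supplied both geometries and energies. For the bare electronic energy, the calculation returns a 32.4 kcal/mol barrier above the separate molecules, in electronic energy. In the treatment of low modes after Grimme, the entropy of each vibration lies between that of a harmonic oscillator and that of a free rotor, the softer vibrations lying closer to the rotor, while zero-point energy and enthalpy remain harmonic. With that treatment the saddle point stands at a 45.7 kcal/mol barrier above the isolated molecules, in free energy (1 atm, 298 K, Grimme's treatment of low modes). The barrier counted from the separate molecules climbs by 13.3 kcal/mol when free energy replaces electronic energy. A single starting conformer lies behind the barrier.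

One question remains open: from where is the count taken? For two partners there are two candidates: the molecules held apart, and the minimum that the pair forms in contact. The second count yields a 36.0 kcal/mol barrier above the complex of both partners, in electronic energy. From the partners' complex the electronic barrier is 3.6 kcal/mol higher than from the separate molecules. In free energy, the second count yields a 38.5 kcal/mol barrier above the complex of both partners, in free energy. The potential was trained to match ωB97M-V in def2-TZVPD.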